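`[CH:9]#[N+:2][O-:6].CC/[CH:4]=[CH:1]/[N+](=O)[O-]>>CC[C@H:4]1[CH:9]=[N:2][O:6][C@@H:1]1[N+](=O)[O-]`
`[CH:9]#[N+:2][O-:6].CO/[CH:4]=[CH:1]/[N+](=O)[O-]>>CO[C@@H:4]1[CH:9]=[N:2][O:6][C@H:1]1[N+](=O)[O-]`

One class holds both reactions shown: taken from left to right as drawn, either one is a 1,3-dipolar cycloaddition of a nitrile oxide to an alkene.

Same in both: the left-hand side pairs the nitrile oxide `[CH:9]#[N+:2][O-:6]` with an alkene, and the right-hand side is one molecule. In the nitrile oxide, C9 has a triple bond to N2, and N2 holds O6; N2 is drawn positive and O6 negative. In the alkene, C4 and C1 share the double bond, and C1 bears the nitro group. The ethyl member's alkene is `CC/[CH:4]=[CH:1]/[N+](=O)[O-]`, the methoxy member's `CO/[CH:4]=[CH:1]/[N+](=O)[O-]`.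

On the right-hand side of both, two new bonds, C9-C4 and O6-C1, close a ring of five atoms, running C4, C9, N2, O6, C1. Nothing breaks outright as drawn. C4-C1 drops to a single bond, C9-N2 is drawn double on this side, and the formal charges on N2 and O6 are gone.

The one group that changes sits on C4: ethyl in the ethyl member, methoxy in the methoxy member, the latter joined through its oxygen. On the left it stands on the alkene carbon C4, next to C1. On the right it stands on the ring carbon C4, next to C1 and C9. On both sides, then, it is attached directly to an atom whose bonds change.

The four numbers rest on the structures optimised at B3LYP-D3(BJ)/def2-SVP, on which the harmonic frequencies are computed at the same level; right-hand side less left-hand side, taken between the separate, relaxed molecules of the two sides: that is either member's reaction energy; lower means more negative or less positive, and a lower member is named only where the two differ by more than 1.0 kcal/mol; neither the level nor the medium changes: each number is a reaction energy at B3LYP-D3(BJ)/def2-SVP in the gas phase; the conditions behind a free energy are an ideal gas at 1 atm for each molecule, and 298.15 K; where two molecules become one, the free motion of two is traded for vibration in one, and the entropy so lost puts the reaction energy in free energy above the electronic one.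

The reaction energies in electronic energy are -41.3 kcal/mol (the ethyl member) and -33.3 kcal/mol (the methoxy member); the ethyl member's reaction energy is the lower of the two, by 8.0 kcal/mol.

For the reaction energy in free energy the calculation returns -24.9 kcal/mol for the ethyl member and -17.9 kcal/mol for the methoxy member, so that the ethyl member lies 7.0 kcal/mol lower.

Subtracting the ethyl member's reaction energy from the methoxy member's gives the energy of a formal exchange: the methoxy member's reaction forwards, the ethyl member's backwards.

Between electronic energy and free energy the shifts in reaction energy are +16.4 kcal/mol for the ethyl member, +15.4 kcal/mol for the methoxy member; the difference between the two changes by 1.0 kcal/mol, from +8.0 kcal/mol to +7.0 kcal/mol.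

From 961 reactions of this class 865 pairs were formed and counted: the median sizes are 17.2 kcal/mol for the shift of a reaction energy and 0.5 kcal/mol for the change of a difference; in eight pairs out of ten the change stays at 1.0 kcal/mol or less; a lower member is named in electronic energy in 624 pairs; in free energy that member stays lower in 553, gives way in none, and the call is too close in 71; this pair was itself counted.

Looking ahead to the next pair of this class, the difference in electronic energy is kept as the estimate in free energy, with 1.0 kcal/mol either way covering eight cases out of ten; of the 624 ranked pairs the ranking survives in 553; for a single reaction energy the median shift is 17.2 kcal/mol, two times the difference's 0.5 kcal/mol or more; the 1.0 kcal/mol reflects how the differences scatter, not how accurate the harmonic treatment is.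

This pair: a change of 1.0 kcal/mol in the difference, within the 1.0 kcal/mol that covers eight pairs in ten; the ethyl member stays the lower member, in electronic energy and in free energy.

How often such an estimate holds was counted on some computed cases of the class; for further cases it may hold less often.

B3LYP-D3(BJ)/def2-SVP puts the electronic reaction energies too high: on the same geometries ωB97M-V/def2-TZVP gives -48.5 kcal/mol for the ethyl member and -41.9 kcal/mol for the methoxy member.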